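`CC(=O)[C:6]#[N+:4][S-:1].C[C:9](C)=[CH:3]CC#N`

Take the bonds that have to be made, C6-C9 and S1-C3, in this reaction: `CC(=O)[C:6]#[N+:4][S-:1].C[C:9](C)=[CH:3]CC#N>>CC(=O)[C:6]1=[N:4][S:1][C@H:3](CC#N)[C:9]1(C)C`. Nothing has to be broken outright. C9-C3, the double bond of the alkene, drops to a single bond. C6-N4, drawn triple on the left, is drawn double on the right. As drawn, from left to right, this step is a 1,3-dipolar cycloaddition of a nitrile sulfide to an alkene.

Now read the two partners atom by atom, as you would at the board. In `CC(=O)[C:6]#[N+:4][S-:1]`, C6 carries the acetyl group and is joined to N4, and N4 is joined to S1. As drawn, N4 bears the positive formal charge and S1 the negative one. C6 and S1 are the two ends of a chain of three atoms. In `C[C:9](C)=[CH:3]CC#N`, C9 carries two methyl groups, while C3 carries one hydrogen and the cyanomethyl group.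

Which atoms meet which? Follow them across the arrow: C6 is bonded to C9 on the right, and S1 to C3. The ring of the drawn product has five members. What stays put? The acetyl group stays on C6, the two methyl groups stay on C9, and the cyanomethyl group stays on C3. What is open is what no drawing tells you: the energy along the way and where the saddle point falls.

Before any number, two conventions. Energies are given in electronic energy at B3LYP-D3(BJ)/def2-SVP in the gas phase, unless something else is named, and a barrier is counted from the complex of the two partners. Bond orders are Wiberg bond orders in the IAO basis and charges are IAO charges.

Where does the transition state lie? The transition state comes at 32% of the stretch of the path in which the bonds change. Judged by how far the bond changes have come, the transition state is early. Watch C6-C9 and S1-C3 at that place: 32% into the stretch of the path in which the bonds change, the electronic energy at B3LYP-D3(BJ)/def2-SVP in the gas phase stands at 16.4 kcal/mol above the complex of the two partners; C6-C9 is 2.21 Å long (bond order 0.30), S1-C3 is 2.76 Å long (0.26).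

How high is the barrier, then? The climb comes to a 16.4 kcal/mol barrier in electronic energy above the complex of the two partners at B3LYP-D3(BJ)/def2-SVP in the gas phase. Beside it stands an 18.9 kcal/mol barrier in electronic energy above the complex of the two partners at ωB97M-V/def2-TZVP//B3LYP-D3(BJ)/def2-SVP in the gas phase.

Now the far part of the stretch: how long are C6-C9 and S1-C3 there? 97% into the stretch of the path in which the bonds change, the electronic energy at B3LYP-D3(BJ)/def2-SVP in the gas phase stands at 21.1 kcal/mol below the complex of the two partners; C6-C9 is 1.56 Å long (bond order 0.94), S1-C3 is 2.15 Å long (0.86). Note that the point at 97% of that stretch is not the path's end: its energy stands 13.5 kcal/mol above the minimum at the product end of the path. The calculation gives a reaction energy of -34.6 kcal/mol in electronic energy between the minima at the two ends of the path at B3LYP-D3(BJ)/def2-SVP in the gas phase. B3LYP-D3(BJ)/def2-SVP puts this step's reaction energy too high: on the same geometries ωB97M-V/def2-TZVP gives -46.0 kcal/mol.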